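In this case the forecaster had the drawn step before it, together with the bonds that change, the level and the medium. It had no energy, no length and no bond order from the calculation, and its reasoning therefore rests on the structures alone. The step reads `COc1cccc(-c2ccc[n:9][c:1]2[N:2]=[N+:5]=[N-:8])c1>>COc1cccc(-c2ccc[n:9]3[c:1]2[n:2][n:5][n:8]3)c1`. The step drawn here, read from left to right, is an azide-tetrazole ring closure.

On the left stands a six-membered ring with one ring nitrogen, N9. Its neighbour C1 carries the open azide chain, in which N2 is attached to C1, N5 is the central atom with the formal positive charge and N8 is the end atom with the formal negative charge. The methoxyphenyl group stands on the ring carbon next to C1 and is drawn the same on both sides. On the right the chain is gone as an open unit, and a five-membered ring is fused to the six-membered ring. The new bond is N9-N8, and the drawing shows no bond breaking.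

The forecaster pictured the azide chain swinging until N8 would lie over N9, with the lone pair of N9 attacking N8. It reasoned that this lone pair would point toward N8, so that the geometric demands should be easily met. The forecaster argued that the main cost would be the lost linear conjugation of the azide and the bending of its chain, and it concluded that this cost would fix the barrier. The forecaster expected the N9-N8 distance at the transition state to lie about midway between the nonbonded contact of the reactant and the finished ring bond, and it judged that the transition state would be central.

Now to the calculation, and first to the energies: what follows is electronic energy with zero-point energy at M06-2X/def2-TZVP on geometries from B3LYP-D3(BJ)/def2-SVP in the gas phase wherever nothing else is named, with each barrier counted from the minimum at the reactant end of the path. The ring closure carries a reaction energy of -3.2 kcal/mol in electronic energy with zero-point energy between the minima at the two ends of the path at M06-2X/def2-TZVP//B3LYP-D3(BJ)/def2-SVP in the gas phase. Between the two ends stands a barrier in electronic energy with zero-point energy above the minimum at the reactant end of the path at M06-2X/def2-TZVP//B3LYP-D3(BJ)/def2-SVP in the gas phase that comes to 22.2 kcal/mol. The blind forecast of 22.0 kcal/mol for the barrier in electronic energy with zero-point energy above the minimum at the reactant end of the path at M06-2X/def2-TZVP//B3LYP-D3(BJ)/def2-SVP in the gas phase came out 0.2 kcal/mol too low, which counts as a hit.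

Along the path the bonds change in one stage. The optimised product has an N9-N8 distance of 1.35 Å at the product end of the path. The saddle point between the two ends shows an N9-N8 distance of 2.03 Å at the transition state. The forecast of 2.00 Å for N9-N8 came out 0.03 Å too short, which counts as a hit.

For the electrons and the bonds, bond orders are Wiberg bond orders in the IAO basis and charges are IAO charges, at B3LYP-D3(BJ)/def2-SVP. The ring nitrogen N9 carries -0.31 e on N9 at the reactant end of the path and then -0.19 e on N9 at the transition state. The end atom N8 carries -0.14 e on N8 at the reactant end of the path and then -0.07 e on N8 at the transition state. The three bonds in question stand at a bond order of 0.40 for N9-N8, a bond order of 1.15 for C1-N2 and a bond order of 2.12 for N5-N8. N9-N8 has covered 33% of the way to its product bond order. On the look of the saddle point, the blind forecast that the transition state would be central does not hold: this is an early transition state.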